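Start with the drawing. In `[CH2:2]=[CH:3][CH2:7][O:5][c:4]1cc[c:10](C2OCCO2)[cH:1][cH:11]1` the allyl group is tied through O5 to the ring carbon C4, and its terminal carbon C2 is doubly bonded to C3. Next to C4 stands C11, a ring carbon that bears a hydrogen. The dioxolane ring hangs on C10, across the benzene ring from C4, and C1 stands between C10 and C11.

What changes? The step as drawn is `c1c[c:10](C2OCCO2)[cH:1][cH:11][c:4]1[O:5][CH2:7][CH:3]=[CH2:2]>>C1=C[C:10](C2OCCO2)=[CH:1][C@H:11]([CH2:2][CH:3]=[CH2:7])[C:4]1=[O:5]`. C11-C2 forms and O5-C7 breaks. C4-O5 rises to a double bond, C7-C3 rises to a double bond and C3-C2 drops to a single bond. In the ring, C11-C1 drops to a single bond and C1-C10 rises to a double bond.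

The step drawn here, read from left to right, is a Claisen-type [3,3]-sigmatropic rearrangement of an allyl vinyl or allyl aryl ether, sulfide or amine.

How hard should that be? The transition state puts six of the labelled atoms in a ring, in a boat shape. The forecaster reasoned that a boat would cost more than a chair through eclipsing and poorer overlap between the ring and the allyl fragment. The forecaster judged that the acetal at C10 would matter little, since it stood off the reacting atoms. The forecaster thought that breaking the carbon-oxygen bond and disturbing the benzene ring would cost a great deal. It reasoned that the new carbon-carbon bond and the carbonyl at C4 and O5 would repay only part of that cost. The forecaster expected the step to be uphill. It reasoned that the product ring had lost the stabilization of the benzene ring and that the carbonyl and the new sigma bond would not pay for this.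

How high is the saddle point? Now an energy is needed: unless something else is named, an energy here is an electronic energy at ωB97M-V/def2-TZVP on geometries from B3LYP-D3(BJ)/def2-SVP in the gas phase and a barrier is counted from the reactant at its lowest located minimum. The climb comes to a barrier of 45.0 kcal/mol at ωB97M-V/def2-TZVP//B3LYP-D3(BJ)/def2-SVP in the gas phase, in electronic energy, above the reactant at its lowest located minimum. The blind forecast of 37.0 kcal/mol for the barrier in electronic energy above the reactant at its lowest located minimum at ωB97M-V/def2-TZVP//B3LYP-D3(BJ)/def2-SVP in the gas phase came out 8.0 kcal/mol too low.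

From where else can the count start? The path has a minimum of its own at the reactant end, and from there the calculation has a barrier of 44.4 kcal/mol at ωB97M-V/def2-TZVP//B3LYP-D3(BJ)/def2-SVP in the gas phase, in electronic energy, above the minimum at the reactant end of the path.

What do other levels make of the same geometries? With the saddle point and the minima on both sides kept as optimised at B3LYP-D3(BJ)/def2-SVP, the barrier in electronic energy above the reactant at its lowest located minimum in the gas phase comes to 38.0 kcal/mol at B3LYP-D3(BJ)/def2-SVP, 36.5 kcal/mol at B3LYP-D3(BJ)/6-31G(d), 42.0 kcal/mol at PBE0-D3(BJ)/def2-SVP, 44.6 kcal/mol at ωB97X-D/def2-TZVP and 45.0 kcal/mol at ωB97M-V/def2-TZVP. The first comparison keeps the functional and changes the basis set: set against B3LYP-D3(BJ)/def2-SVP, B3LYP-D3(BJ)/6-31G(d)//B3LYP-D3(BJ)/def2-SVP lowers the barrier, counted from the reactant at its lowest located minimum, by 1.5 kcal/mol; both barriers are in electronic energy in the gas phase. A new functional on the same basis set comes next: set against B3LYP-D3(BJ)/def2-SVP, PBE0-D3(BJ)/def2-SVP//B3LYP-D3(BJ)/def2-SVP raises the barrier, counted from the reactant at its lowest located minimum, by 4.0 kcal/mol; both barriers are in electronic energy in the gas phase. The third comparison changes functional and basis set alike: set against B3LYP-D3(BJ)/def2-SVP, ωB97X-D/def2-TZVP//B3LYP-D3(BJ)/def2-SVP raises the barrier, counted from the reactant at its lowest located minimum, by 6.6 kcal/mol; both barriers are in electronic energy in the gas phase.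

Where does the step lead? The step has a reaction energy of 11.3 kcal/mol at B3LYP-D3(BJ)/def2-SVP in the gas phase, in electronic energy, between the minima at the two ends of the path. It also has a reaction energy of 9.7 kcal/mol at ωB97M-V/def2-TZVP//B3LYP-D3(BJ)/def2-SVP in the gas phase, in electronic energy, between the minima at the two ends of the path. The calculation adds a reaction energy of 7.6 kcal/mol at ωB97M-V/def2-TZVP//B3LYP-D3(BJ)/def2-SVP in the gas phase, in electronic energy, between the reactant and the product, each at its lowest located minimum. The blind forecast of 5.0 kcal/mol for the reaction energy in electronic energy between the reactant and the product, each at its lowest located minimum at ωB97M-V/def2-TZVP//B3LYP-D3(BJ)/def2-SVP in the gas phase came out 2.6 kcal/mol too low.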